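On seeing `Cc1ccc(OC[C@H](O)C[N@@H+:11](CC2(c3cccs3)CCOCC2)[C@:2](Oc2ccccc2)(OC(C)(C)C)[O-:4])cc1.c1cc[nH:1][c:3](=[O:7])c1>>Cc1ccc(OC[C@H](O)C[N:11](CC2(c3cccs3)CCOCC2)[C@:2](Oc2ccccc2)(OC(C)(C)C)[OH:4])cc1.c1cc[n:1][c:3]([OH:7])c1`, the forecaster reasoned that the pyridone should bridge the two charged ends of the substrate.

In kind, the step is a proton relay by way of 2-pyridone that turns a zwitterionic tetrahedral adduct into the neutral one.

Read it like any drawing on a whiteboard. In the substrate, N11 carries H11 and a positive charge, and O4 carries a negative charge. Both atoms sit on C2, which also bears a phenoxy group and a tert-butoxy group. In the pyridone, H1 sits on the ring nitrogen N1, and O7 is the carbonyl oxygen on C3. Two bonds form, O4-H1 and H11-O7, and two break, N11-H11 and N1-H1. O7-C3 becomes single. On the right of the drawing, N11 is a neutral amine nitrogen, O4 is a hydroxyl oxygen, and the ring has become a hydroxypyridine with a bare N1.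

The forecaster judged the charge-separated adduct to be very unstable in the gas phase. It reasoned that the bare alkoxide at O4 should pull hard on the acidic H1. The forecaster pictured the transfer as concerted but clearly asynchronous. The forecaster expected H1 to move first and to sit mostly on O4 at the transition state. That should leave O4-H1 only slightly longer than a normal hydroxyl bond. O7 was thought to become a transient pyridonate-like oxygen. The forecaster reasoned that this more basic oxygen should then draw H11 from N11. The top of the barrier should come as H11 starts to leave N11. N11-H11 should there be moderately stretched beyond its normal length. The forecaster expected the barrier to be mainly the small cost of reaching this ion-pair-like arrangement. Loss of zero-point energy in the moving hydrogens should lower it further. The forecaster concluded that the barrier should be low.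

The neural network potential OrbMol v2 produced both geometries and energies.

For what follows, barriers count from the path's first minimum, in gas-phase free energy (Grimme's treatment of low modes, at 298 K and 1 atm); in that minimum the molecules form one complex.

Compare the two sides of the drawn step and the calculation shows a reaction energy that comes to 2.3 kcal/mol between the two end minima, where the products stay together as one complex. The climb itself is a barrier of 5.5 kcal/mol. The blind forecast of 3.0 kcal/mol for the barrier proved 2.5 kcal/mol too low. The barrier counts from one arrangement and conformer of the partners, and a lower one may exist.

Now the geometry, one moving proton at a time. Take H1. The reactant has N1-H1 of length 1.04 Å at the reactant end of the path. Next comes an N1-H1 distance of 1.50 Å in the transition state, beside O4-H1 measuring 1.07 Å at the saddle point. The guess of 1.07 Å for O4-H1 was right to the printed digit. In the product, the former H1 sits on O4, with an O4-H1 length of 1.00 Å at the end of the path.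

For the bonds around the moving protons, the bond orders are Wiberg values, taken from GFN2-xTB. The two bonds to H1 appear as O4-H1 with a bond order of 0.64 at the transition state and N1-H1 with a bond order of 0.22. The two carbon-oxygen bonds belong here too, as C2-O4 with a bond order of 1.09 and O7-C3 with a bond order of 1.31. On the side of H11 there are N11-H11 with a bond order of 0.55 and H11-O7 with a bond order of 0.33.

That leaves the distances around H11. In the product, O7 holds the former H11, with H11-O7 measuring 0.99 Å at the path's product end. The reactant has N11-H11 measuring 1.04 Å at the path's start. Next comes an H11-O7 distance of 1.33 Å at the transition state, beside N11-H11 of length 1.19 Å at the transition state. The guess of 1.22 Å for N11-H11 was 0.03 Å too long. The potential aims to copy ωB97M-V/def2-TZVPD. One shift fitted to DFT on steps of this kind lowered the energy of the saddle point by three tenths of a kcal/mol.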